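`C[C:10](=[O:7])[CH:3]=[C:8]=[O:2].CC[C:5]#[CH:4]`

Two bonds have to be made in this step, O7-C4 and C8-C5, and no bond of either molecule is broken outright. The acyl ketene `CC(=O)C=C=O`, with its labels `C[C:10](=[O:7])[CH:3]=[C:8]=[O:2]`, offers the four-atom chain O7, C10, C3, C8. The terminal alkyne `C#CCC`, labelled `CC[C:5]#[CH:4]`, offers C4 and C5, where C4 carries the hydrogen and C5 the ethyl group. With O7 joined to C4 and C8 joined to C5, a six-membered ring closes, and the product is `CC[c:5]1[cH:4][o:7][c:10](C)[cH:3][c:8]1=[O:2]`. Within the drawn structures the remaining bonds are redistributed. C10-C3 rises to a double bond. O7-C10 drops to a single bond, and so does C3-C8. The triple bond C4-C5 is left as a double bond of the ring. O2 stays outside the ring, on C8.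

The saddle point and the minima on both sides of it were optimised at B3LYP-D3(BJ)/def2-SVP in the gas phase, and every other level discussed below is a single point on those structures. As to conventions, unless something else is named, an energy here is an electronic energy at B3LYP-D3(BJ)/def2-SVP in the gas phase, and a barrier is counted from the separated molecules.

What is open is a matter of numbers. How high does the saddle point lie above the two separated molecules? By how much does that height differ when the same set of structures is evaluated at another level? Which part of it belongs to the dispersion term?

The dispersion term comes first in this account: at B3LYP-D3(BJ)/def2-SVP, in electronic energy, the D3(BJ) dispersion term lowers the barrier, counted from the separated molecules, by 6.4 kcal/mol. For the next level in the series, in electronic energy in the gas phase, the change from B3LYP-D3(BJ)/def2-SVP to PBE0-D3(BJ)/def2-TZVP//B3LYP-D3(BJ)/def2-SVP raises the barrier, counted from the separated molecules, by 3.1 kcal/mol. For the remaining one, in electronic energy in the gas phase, the change from B3LYP-D3(BJ)/def2-SVP to ωB97X-D/def2-TZVP//B3LYP-D3(BJ)/def2-SVP raises the barrier, counted from the separated molecules, by 9.6 kcal/mol. These three statements concern one saddle point and these levels alone.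

With the shifts stated, the barriers themselves can be set side by side: the barrier in electronic energy above the separated molecules in the gas phase, always with the saddle point and the minima on both sides as optimised at B3LYP-D3(BJ)/def2-SVP, comes to 15.5 kcal/mol at B3LYP-D3(BJ)/def2-SVP, 21.9 kcal/mol at B3LYP/def2-SVP, 18.7 kcal/mol at PBE0-D3(BJ)/def2-TZVP and 25.1 kcal/mol at ωB97X-D/def2-TZVP.

The reaction energies are a separate question: how does the ring product stand against the two starting molecules at each level? The geometry's own level yields a reaction energy of -63.9 kcal/mol in electronic energy between the separate, relaxed molecules of the two sides at B3LYP-D3(BJ)/def2-SVP in the gas phase. The evaluation that leaves the dispersion term out has a reaction energy of -57.4 kcal/mol in electronic energy between the separate, relaxed molecules of the two sides at B3LYP/def2-SVP//B3LYP-D3(BJ)/def2-SVP in the gas phase. Next in the series stands a reaction energy of -64.4 kcal/mol in electronic energy between the separate, relaxed molecules of the two sides at PBE0-D3(BJ)/def2-TZVP//B3LYP-D3(BJ)/def2-SVP in the gas phase. The series closes with a reaction energy of -57.3 kcal/mol in electronic energy between the separate, relaxed molecules of the two sides at ωB97X-D/def2-TZVP//B3LYP-D3(BJ)/def2-SVP in the gas phase.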